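`C1C[C:6]12C[O:7][CH2:2]2`

Notes to self on this step, starting from the drawing. C6, O7 and C2 all belong to one four-membered ring, an oxetane, whose fourth member is an unlabelled methylene group. C6 is the spiro carbon: it also belongs to a cyclopropane ring, it is bonded to that ring's two methylene groups, and it carries no hydrogen. O7 is the ring oxygen, bonded to the unlabelled methylene on one side and to C2 on the other. C2 is a ring methylene carbon between O7 and C6, and it carries two hydrogens, H2 and an unlabelled one. The reaction as drawn is `C1C[C:6]12C[O:7][CH2:2]2>>C1C[CH:6]1C[O+:7]=[CH-:2]`. A class means here the same pattern of bonds that form, break or change their order, between the same elements; its members are steps of two public data sets, computed anew.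

One molecule goes in and one comes out, with the same atoms, so this is an isomerisation. Four bonds are involved, all in the same step. H2 leaves C2 and ends up on C6: C2-H2 breaks and C6-H2 forms. C6-C2 breaks as well, and that opens the four-membered ring. O7-C2 rises to a double bond. At the saddle point C6, C2 and H2 form a three-membered ring, and O7-C2 lies outside it. The unlabelled methylene stays bonded to both C6 and O7, the unnamed hydrogen stays on C2, and none of the cyclopropane bonds changes. What is new in the product: an open chain in place of the oxetane, a hydrogen on the cyclopropane carbon C6, a formal positive charge on O7, and a formal negative charge on C2, which now bears one hydrogen.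

Electronic energies in the gas phase, barriers from the minimum at the reactant end of the path; both levels on geometries from B3LYP-D3(BJ)/def2-SVP. From M06-2X/def2-TZVP to ωB97M-V/def2-TZVP this step's barrier goes from 87.1 kcal/mol to 86.5 kcal/mol: by -0.6 kcal/mol. The 223 steps of its class computed alike show -0.8 kcal/mol in the median for that change, eight of ten between -2.2 kcal/mol and -0.2 kcal/mol: this step lies inside that span. In eight of ten or more of these steps the class's median, added to the barrier at M06-2X/def2-TZVP, gave the barrier at ωB97M-V/def2-TZVP to within 1.4 kcal/mol: on a next step of the class computed alike allow for that much. On this step itself 87.1 kcal/mol with the median added gives 86.3 kcal/mol, 0.2 kcal/mol from the 86.5 kcal/mol at ωB97M-V/def2-TZVP: within that allowance; with nothing added the two barriers lie 0.6 kcal/mol apart; this step is itself among the 223 steps counted.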